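What sits next to the nickel in this step, and what does it cost to move a hydrogen onto the metal? Take the drawing: `[Ni:3](<-[C:1]1N(C=CN1c1c(C)cc(cc1C)C)c1c(cc(cc1C)C)C)([CH2:6][CH2:5]c1ccc(cc1)/C=N/c1nc(nc(n1)OC)C)[Cl:4]>>[NiH:3]<-1(<-[CH:5](=[CH2:6]1)c1ccc(/C=N/c2nc(nc(OC)n2)C)cc1)(<-[C:1]1N(C=CN1c1c(cc(cc1C)C)C)c1c(C)cc(cc1C)C)[Cl:4]`. The ligands on Ni3 at the start include a dimesityl imidazolylidene carbene and chloride. The remaining group on Ni3 is an alkyl chain bonded through C6, and C5 carries H5 along with a benzene ring, whose far end leads through an imine to a triazine ring bearing methoxy and methyl groups. An arrow marks a ligand atom that lends electrons to the metal, and neighbouring carbons with arrows are held side-on as one unit. As drawn, Ni3-H5 forms while C5-H5 breaks; C5 joins Ni3 as part of the bound alkene. What happens here is the loss of a beta hydrogen from a nickel alkyl to the metal. At the start H5 and C5 are held by Ni3 in an agostic contact that is not drawn. A neural network potential named OrbMol v2 supplied both geometries and energies. At the start C6 stands across Ni3 from C1, at the end the former H5 from Cl4; forms with the ligands rearranged were not examined.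

The forecaster saw the structures, the type of step, the method and a remark on the start, and no number. The forecaster took the start to be well along the path already, with an electron-poor nickel centre, an open site, the C5-H5 bond leaning into that site and C5 close by. It judged that H5 only had to slide onto Ni3 while C5 swung in, and that this called for little large-scale reorganisation. Strong donation from the carbene, it reasoned, weakened the Ni3-C6 bond and helped the alkyl turn into a side-on alkene, while chloride, a weak competitor for the site taking H5, let the new hydride form readily. The forecaster also judged that the aryl group on C5 weakened the benzylic carbon-hydrogen bond and stabilised the developing alkene, and it counted the distant imine and triazine part only as a mild electron-withdrawing substituent. The main cost, in its view, was losing the strong agostic stabilisation of a deep resting point, which kept the barrier from vanishing. It placed the saddle fairly late in the transfer of the hydrogen, with the carbon-hydrogen bond already stretched there.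

Now for the calculation, starting with the atoms around the moving hydrogen. C5-H5 is 1.23 Å before the step. Ni3-C5 is 2.11 Å before the step. The angle C5-H5-Ni3 is 95° before the step. Ni3-H5 is 1.60 Å before the step, 1.44 Å at the saddle and 1.44 Å after the step. On Ni3-H5 at the saddle point the forecaster offered 1.48 Å, which is 0.04 Å too long. The saddle-point length of C5-H5 is left out, as the method fixes it less well. The other bonds at the metal and in the chain are worth reading too. Ni3-C6 goes from 1.89 Å before the step to 2.00 Å in the transition state. C6-C5 runs from 1.47 Å through 1.40 Å in the transition structure to 1.36 Å. Ni3-C1 moves from 1.95 Å before the step to 1.91 Å at the saddle point and to 1.87 Å after the step. At the transition state Ni3-Cl4 comes to 2.23 Å; it is 2.17 Å before the step and 2.26 Å after the step.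

That leaves the cost of the step. All three points were computed with paired spins, as a singlet. OrbMol v2 imitates ωB97M-V/def2-TZVPD; a small network trained at that level on like steps corrected its electronic energies. Zero-point energy is left out of the electronic energies, while a hydrogen moves in this step. The scale is gas-phase electronic energy, from the starting minimum. The step needs a climb of 2.8 kcal/mol to the saddle point. The barrier comes from one starting conformer. On the barrier the forecaster named 6.0 kcal/mol, which is 3.2 kcal/mol too high. End minus start is 0.3 kcal/mol, too little to call one the lower. In one direction, forward or back, the barrier is near the error of the method.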